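A: Here is the step: `O=[c:6]1[o:3][c:9](-c2ccccc2Cl)[n:5][s:2]1>>O=[C:6]=[O:3].Clc1ccccc1[C:9]#[N+:5][S-:2]`. C9-O3 and S2-C6 have to break, and no bond forms between atoms that were apart.

B: What does the ring look like in `O=c1oc(-c2ccccc2Cl)ns1`?

A: It has five atoms: S2, C6, O3, C9 and N5, in that order, with N5 bonded back to S2. C6 carries the exocyclic oxygen, and C9 carries a benzene ring with chlorine on the carbon next to the point of attachment.

B: Cutting C9-O3 and S2-C6 leaves which fragments?

A: Two of them. C6 leaves with O3 and the exocyclic oxygen as `O=C=O`. S2, N5 and C9 stay in a chain on the aryl group as `[S-][N+]#Cc1ccccc1Cl`.

B: What does each atom at the cuts keep?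

A: O3 has C6 and C9 as neighbours in the ring. With C9-O3 gone, C6 is its only neighbour. S2 has C6 and N5 as neighbours, and with S2-C6 gone, it stands at the end of the chain on N5.

B: And the bonds that survive?

A: C6-O3 rises to a double bond, so C6 ends with two double bonds to oxygen. C9-N5 gains bond order and is drawn as a triple bond in the product, with a positive formal charge on N5 and a negative one on S2.

B: Does the aryl group stay where it was?

A: Yes, C9 keeps it on both sides of the arrow, and the chlorine stays on its carbon.

B: How high is the saddle point on the way to these two products?

A: Each number in a solvent rests on single points at the gas-phase geometries, in electronic energy at B3LYP-D3(BJ)/def2-SVP, and is set against the gas phase; the barrier is counted from the minimum at the reactant end of the path; up to 0.5 kcal/mol counts as about the same. The calculation gives a barrier of 31.0 kcal/mol in the gas phase. With the conductor-like model, acetonitrile lowers the barrier by 0.6 kcal/mol; toluene lowers it by 0.2 kcal/mol: the second counts as about the same as in the gas phase.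

B: With SMD, acetonitrile lowers the barrier by 0.9 kcal/mol; toluene lowers it by 0.6 kcal/mol.

A: For each solvent the two continuum models, the conductor-like one and SMD, give barriers within 0.5 kcal/mol of each other.

B: The charges are IAO charges.

A: S2, O3, N5, C6 and C9 are the labelled atoms, the ring atoms of the reactant as drawn; C9-O3 and S2-C6 break at them, and C9-N5 and C6-O3 gain bond order.

B: Signs aside, the labelled atoms bear 0.16 e less charge at the transition state than at the reactant end of the path.

A: Take 100 steps computed alike whose labelled atoms bear over 0.10 e less charge, signs aside, at the transition state: acetonitrile in the conductor-like model lowers the barrier in 30 of them, leaves it about the same in 35 and raises it in 35; this step is among the 30 with the lower barrier; in SMD acetonitrile lowers this step's barrier. B3LYP-D3(BJ)/def2-SVP puts this step's gas-phase barrier too low: on the same geometries ωB97M-V/def2-TZVP gives 38.3 kcal/mol.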